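`C[C@:1]1([CH:5]=O)[CH:3]=[CH:9][CH:8]=[C:4]1Oc1ccccc1`

C1 is the one saturated carbon of the cyclopentadiene ring, and it carries a methyl group and the formyl group, whose carbon is C5. One ring neighbour of C1 is C3, which carries a hydrogen. The other is C4, which carries the phenoxy group. The step as drawn is `C[C@:1]1([CH:5]=O)[CH:3]=[CH:9][CH:8]=[C:4]1Oc1ccccc1>>C[C:1]1=[C:4](Oc2ccccc2)[CH:8]=[CH:9][C@@H:3]1[CH:5]=O`.

As drawn, from left to right, this step is a [1,5]-sigmatropic shift of an acyl group around a cyclopentadiene ring.

What changes in the drawing? C5-C3 forms and C5-C1 breaks. C1-C4 rises to a double bond and C8-C4 drops to a single bond. C9-C8 rises to a double bond and C3-C9 drops to a single bond. C3 ends up carrying its hydrogen and the formyl group.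

What should such a shift cost? From these structures one would expect the formyl group to migrate easily. The forecaster reasoned that the carbonyl pi system should accept electron density from the diene at the transition state. That delocalization was expected to stabilise the partial bonds to C5, so a formyl shift should cost less than a methyl shift.

Which side should lie lower? The forecaster reasoned that the product would have a tetrasubstituted double bond bearing the oxygen. It also expected the formyl group to move from a quaternary centre to a secondary position. It concluded that the shift should run mildly downhill.

How high is the climb over the saddle point? What follows is electronic energy at ωB97M-V/def2-TZVP on geometries from B3LYP-D3(BJ)/def2-SVP in the gas phase wherever nothing else is named, with each barrier counted from the reactant at its lowest located minimum. The calculation gives a 16.3 kcal/mol barrier in electronic energy above the reactant at its lowest located minimum at ωB97M-V/def2-TZVP//B3LYP-D3(BJ)/def2-SVP in the gas phase. The blind forecast of 19.0 kcal/mol for the barrier in electronic energy above the reactant at its lowest located minimum at ωB97M-V/def2-TZVP//B3LYP-D3(BJ)/def2-SVP in the gas phase was 2.7 kcal/mol too high.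

From where can that climb be counted? The minimum at the reactant end of the path is a starting point of its own, and the count from there comes to a 16.3 kcal/mol barrier in electronic energy above the minimum at the reactant end of the path at ωB97M-V/def2-TZVP//B3LYP-D3(BJ)/def2-SVP in the gas phase.

What do other levels make of the same saddle point? On the geometries optimised at B3LYP-D3(BJ)/def2-SVP, the saddle point's and those of the minima on both sides, the barrier in electronic energy above the reactant at its lowest located minimum in the gas phase comes to 14.7 kcal/mol at B3LYP-D3(BJ)/def2-SVP, 14.7 kcal/mol at M06-2X/6-311+G(d,p), 11.8 kcal/mol at PBE0-D3(BJ)/def2-SVP, 15.8 kcal/mol at ωB97X-D/6-311+G(d,p) and 16.3 kcal/mol at ωB97M-V/def2-TZVP.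

Each of these levels can also be set against the one that supplied the geometries. In electronic energy in the gas phase, the change from B3LYP-D3(BJ)/def2-SVP to M06-2X/6-311+G(d,p)//B3LYP-D3(BJ)/def2-SVP moves the barrier, counted from the reactant at its lowest located minimum, by 0.1 kcal/mol, which counts as about the same. Next, in electronic energy in the gas phase, the change from B3LYP-D3(BJ)/def2-SVP to PBE0-D3(BJ)/def2-SVP//B3LYP-D3(BJ)/def2-SVP lowers the barrier, counted from the reactant at its lowest located minimum, by 2.8 kcal/mol. Then, in electronic energy in the gas phase, the change from B3LYP-D3(BJ)/def2-SVP to ωB97X-D/6-311+G(d,p)//B3LYP-D3(BJ)/def2-SVP raises the barrier, counted from the reactant at its lowest located minimum, by 1.1 kcal/mol.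

Where does the step lead? The calculation finds a -1.1 kcal/mol reaction energy in electronic energy between the minima at the two ends of the path at ωB97M-V/def2-TZVP//B3LYP-D3(BJ)/def2-SVP in the gas phase. It also shows a -1.1 kcal/mol reaction energy in electronic energy between the separate, relaxed molecules of the two sides at ωB97M-V/def2-TZVP//B3LYP-D3(BJ)/def2-SVP in the gas phase. The path likewise has a -1.4 kcal/mol reaction energy in electronic energy between the minima at the two ends of the path at B3LYP-D3(BJ)/def2-SVP in the gas phase. On the balance of the step, the blind forecast of -3.0 kcal/mol for the reaction energy in electronic energy between the separate, relaxed molecules of the two sides at ωB97M-V/def2-TZVP//B3LYP-D3(BJ)/def2-SVP in the gas phase was 1.9 kcal/mol too low, which counts as a hit.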